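The question is how the barrier of the cycloaddition of `CC[C:6](C)=[N+:5]=[N-:4]` to a terminal alkyne responds when the ethoxycarbonyl group of `CCOC(=O)C[C:1]#[CH:7]` is exchanged for the trifluoromethoxy group of `FC(F)(F)OC[C:1]#[CH:7]`.

The structures settle the first part. On the diazo side, C6 carries a methyl and an ethyl group and is joined to N5, which is joined to the terminal N4. On the alkyne side, C7 carries hydrogen, and C1 carries a methylene. The varied group hangs on that methylene: the ethoxycarbonyl group by its carbonyl carbon, the trifluoromethoxy group by its oxygen. It therefore stands on no reacting atom, one methylene away from C1. The two reactions as drawn are `CC[C:6](C)=[N+:5]=[N-:4].CCOC(=O)C[C:1]#[CH:7]>>CCOC(=O)C[C:1]1=[CH:7][N:4]=[N:5][C@@:6]1(C)CC` and `CC[C:6](C)=[N+:5]=[N-:4].FC(F)(F)OC[C:1]#[CH:7]>>CC[C@:6]1(C)[N:5]=[N:4][CH:7]=[C:1]1COC(F)(F)F`. Two bonds form, C6-C1 and N4-C7, and the product as drawn has a five-membered ring with a double bond between C1 and C7 and another between N4 and N5.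

From the structures one would expect both groups to act on the triple bond only through the methylene, by inductive withdrawal. The forecaster reasoned that the trifluoromethoxy group should pull density out of the alkyne. It argued that this pull would lower the acceptor level of the alkyne more effectively than the ester group attached through the same methylene. The effect of the ester group across a methylene was thought to be weaker. The forecaster concluded that the trifluoromethoxy member would have the lower barrier, and it reasoned that the insulating methylene would keep the gap between the two members small.

Energies are given in electronic energy at ωB97M-V/def2-TZVP//B3LYP-D3(BJ)/def2-SVP in the gas phase and a barrier is counted from the separated molecules, unless something else is named. On the order of the two members, the blind forecast that the trifluoromethoxy member would have the lower barrier holds: the barrier in electronic energy above the separated molecules at ωB97M-V/def2-TZVP//B3LYP-D3(BJ)/def2-SVP in the gas phase for the trifluoromethoxy member, 9.6 kcal/mol, is lower than that for the ethoxycarbonyl member, 10.8 kcal/mol. In the calculation, the barrier in electronic energy above the separated molecules at ωB97M-V/def2-TZVP//B3LYP-D3(BJ)/def2-SVP in the gas phase of the ethoxycarbonyl member lies 1.2 kcal/mol above that of the trifluoromethoxy member. The blind forecast of 1.2 kcal/mol for the gap by which the trifluoromethoxy member would lie below the other, both barriers taken in electronic energy above the separated molecules at ωB97M-V/def2-TZVP//B3LYP-D3(BJ)/def2-SVP in the gas phase, came out exactly right, which counts as a hit.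

What do the two transition states look like? The charges are IAO charges and the bond orders are of Wiberg's kind, in the IAO basis, at B3LYP-D3(BJ)/def2-SVP. The reacting atoms form a ring of five atoms at each transition state. The varied group hangs nearest to C1. The bond to ask about is therefore C6-C1, and then N4-C7. The two members are about the same in the C6-C1 distance, the N4-C7 distance, the charge on C6, the charge on N4 and the charge on C1, all at the transition state. C6-C1 and N4-C7 are about equally far along at the transition state of the trifluoromethoxy member. On C7, the calculation has a charge of -0.24 e on C7 at the transition state of the ethoxycarbonyl member beside a charge of -0.22 e on C7 at the transition state of the trifluoromethoxy member. As for the position on the path, the transition state is early in both members.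

Now the end of the step: the reaction energy in electronic energy between the separate, relaxed molecules of the two sides at ωB97M-V/def2-TZVP//B3LYP-D3(BJ)/def2-SVP in the gas phase for the trifluoromethoxy member, -62.9 kcal/mol, and that for the ethoxycarbonyl member, -62.3 kcal/mol, are about the same. Last comes the level used for the geometries: the barrier in electronic energy above the separated molecules at B3LYP-D3(BJ)/def2-SVP in the gas phase for the trifluoromethoxy member, 6.2 kcal/mol, and that for the ethoxycarbonyl member, 7.0 kcal/mol, are about the same.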